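In the reaction `c1cc(ccc1N1CC[N:3](Cc2n3cnccc3nc2)CC1)OC.C=C[CH2:7][Br:1]>>C1C[N+:3](CCN1c1ccc(OC)cc1)([CH2:7]C=C)Cc1n2cnccc2nc1.[Br-:1]` one bond is made and one is broken: N3-C7 forms and C7-Br1 breaks. The change drawn is a substitution of halide by a tertiary amine. The substrate holds a six-membered ring with two nitrogens, and one of them bears the methoxyphenyl group. The other ring nitrogen is N3, which carries a methylene group linked to the fused two-ring unit. C7 is the methylene carbon of the allyl bromide, bonded to Br1 and to the vinyl group. In the product N3 bears four carbon substituents and a formal positive charge, and Br1 is a bromide anion. How high is the saddle point between these two sides? And when one saddle point can be quoted as several numbers, each of them correct, which number is meant by the barrier?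

For this discussion, gas-phase electronic energy is meant, measured from the separated molecules, where nothing else is named. The neural network potential OrbMol v2 provided both energies and geometries. This step carries a 23.8 kcal/mol barrier, in electronic energy, above the isolated molecules. One starting conformer lies behind the barrier.

Electronic energy is one kind of energy among several, and the next kind to place is free energy with low modes after Grimme. In that treatment each vibration's entropy lies between that of a harmonic oscillator and that of a free rotor, the softer vibrations lying closer to the rotor, while zero-point energy and enthalpy stay harmonic. In free energy (low modes after Grimme, at 298 K and 1 atm), the barrier from the separate molecules lies 14.7 kcal/mol above its value in electronic energy. In that kind of energy this step carries a 38.5 kcal/mol barrier, in free energy, above the separated molecules.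

Is the barrier counted from the substrate and the allyl bromide apart, or from the two partners gathered as one species? Back in electronic energy, the calculation reports a 30.5 kcal/mol barrier, in electronic energy, above the complex of the two partners. The electronic barrier is 6.7 kcal/mol higher from the complex of the two partners than from the separate molecules. The free-energy counterpart is a 31.6 kcal/mol barrier, in free energy, above the complex of both partners. The potential approximates ωB97M-V/def2-TZVPD.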